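Student: When someone quotes "the barrier" for this hydrogen shift, which number do they mean?

Tutor: Look at the drawing before any number. In `Clc1ccc([CH2:7]/[CH:6]=[CH:4]\[CH:3]=[CH2:8])cc1` the carbon C7 carries the hydrogen H7 and is bonded directly to the para-chlorophenyl ring. On its other side C7 is joined to C6, and the chain runs on through C4 and C3 to the terminal methylene carbon C8. To reach `Clc1ccc(/[CH:7]=[CH:6]/[CH:4]=[CH:3]\[CH3:8])cc1`, H7-C7 breaks and H7-C8 forms. C7-C6 rises to a double bond and C4-C3 rises to a double bond. C6-C4 drops to a single bond and C3-C8 drops to a single bond. C8 ends as a methyl carbon, and the new double bond at C7 stands next to the ring.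

A forecaster who saw only these structures reasoned that hydrogen shifts of this kind in open chains are intrinsically slow. It reasoned that the ring on C7 could spread out the character building on that carbon, and that this should trim the barrier somewhat. The chlorine was expected to change very little. For the reaction energy, the forecaster argued that the new conjugation with the ring should pull toward the product, and that the exchange of a terminal alkene for a methyl-bearing one should do likewise. It therefore expected a release of energy.

Now a convention is needed: barriers are counted from the reactant at its lowest located minimum; unless something else is named they are given in electronic energy, in the gas phase, at ωB97M-V/def2-TZVP//B3LYP-D3(BJ)/def2-SVP. For this saddle point the calculation finds a barrier of 35.4 kcal/mol in electronic energy above the reactant at its lowest located minimum at ωB97M-V/def2-TZVP//B3LYP-D3(BJ)/def2-SVP in the gas phase. On that height, the blind forecast of 31.0 kcal/mol for the barrier in electronic energy above the reactant at its lowest located minimum at ωB97M-V/def2-TZVP//B3LYP-D3(BJ)/def2-SVP in the gas phase came out 4.4 kcal/mol too low. The blind forecast of -7.0 kcal/mol for the reaction energy in electronic energy between the separate, relaxed molecules of the two sides at ωB97M-V/def2-TZVP//B3LYP-D3(BJ)/def2-SVP in the gas phase came out 2.3 kcal/mol too low.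

Next, change the kind of energy and keep everything else. Zero-point energy is the vibrational energy that a molecule keeps even in its lowest vibrational state. With it included one obtains a barrier of 32.5 kcal/mol in electronic energy with zero-point energy above the reactant at its lowest located minimum at ωB97M-V/def2-TZVP//B3LYP-D3(BJ)/def2-SVP in the gas phase. The thermal terms then lead to a barrier of 31.9 kcal/mol in enthalpy above the reactant at its lowest located minimum at ωB97M-V/def2-TZVP//B3LYP-D3(BJ)/def2-SVP in the gas phase. The next kind in the series is a barrier of 34.2 kcal/mol in free energy (harmonic, 1 atm) above the reactant at its lowest located minimum at ωB97M-V/def2-TZVP//B3LYP-D3(BJ)/def2-SVP in the gas phase. Treating the low modes differently yields a barrier of 33.6 kcal/mol in free energy (low modes after Grimme, 1 atm) above the reactant at its lowest located minimum at ωB97M-V/def2-TZVP//B3LYP-D3(BJ)/def2-SVP in the gas phase. The other standard state leaves us with a barrier of 33.6 kcal/mol in free energy (low modes after Grimme, 1 M) above the reactant at its lowest located minimum at ωB97M-V/def2-TZVP//B3LYP-D3(BJ)/def2-SVP in the gas phase.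

Finally, change the level: keeping the structures of the saddle point and of the minima on both sides as B3LYP-D3(BJ)/def2-SVP gave them, the barrier in electronic energy above the reactant at its lowest located minimum in the gas phase is 31.0 kcal/mol at B3LYP-D3(BJ)/def2-SVP, 34.6 kcal/mol at M06-2X/6-311+G(d,p), 34.8 kcal/mol at M06-2X/def2-TZVP, 34.9 kcal/mol at ωB97X-D/def2-TZVP and 35.4 kcal/mol at ωB97M-V/def2-TZVP.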